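Question: what does the step `C[C:3](C)=[CH2:7].C[C:5](N)=[O:4]>>C[C@@:5]1(N)[O:4][C:3](C)(C)[CH2:7]1` do to its reacting atoms, and what barrier does it carry?

The steps classed with this one are steps that start from two molecules, taken from a public data set and computed anew; they share one pattern of bonds with it: a carbon-carbon bond forms, a carbon-oxygen bond forms, a carbon-carbon double bond becomes a single bond and a carbon-oxygen double bond becomes a single bond. The sorting looks at the changing bonds and at which of them share an atom, at nothing beyond in the molecules; the members hold up to 10 non-hydrogen atoms.

In the alkene, isobutene, C3 bears two methyl groups and C7 is a methylene end with two hydrogens; the carbon-carbon double bond joins the two. In the amide, acetamide, C5 bears a methyl group and an amino group and is double-bonded to O4, which bears nothing further. Neither C3 nor C5 carries a hydrogen. The two molecules join across these double bonds: C5-C7 forms between the amide carbon and the methylene end, and O4-C3 forms between the amide oxygen and the carbon with the two methyl groups. C3-C7 drops to a single bond, and C5-O4 drops to a single bond. At the saddle point the reacting atoms C3, C7, C5 and O4 form a ring of four atoms. The product holds a new four-membered ring with one oxygen in it. C5 now bears the methyl group, the amino group, O4 and C7, and is a stereocentre drawn in one configuration; C3 bears its two methyl groups, O4 and C7.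

Electronic energies in the gas phase, barriers from the separated molecules; both levels on geometries from B3LYP-D3(BJ)/def2-SVP. From B3LYP/def2-SVP to B3LYP-D3(BJ)/def2-SVP this step's barrier goes from 60.3 kcal/mol to 53.3 kcal/mol: by -7.0 kcal/mol. That move has a median of -5.7 kcal/mol in its class (193 steps computed alike) and runs from -7.1 kcal/mol to -4.8 kcal/mol in eight of ten: this step lies inside that span. Take the barrier at B3LYP/def2-SVP of a next step computed alike and add the median of its class; the barrier at B3LYP-D3(BJ)/def2-SVP should lie within 1.4 kcal/mol of that: the sum lay that near in eight of ten or more of the steps counted. Taken as it is, this step's barrier at B3LYP/def2-SVP misses the one at B3LYP-D3(BJ)/def2-SVP by 7.0 kcal/mol; with the median added the sum reads 54.6 kcal/mol and misses by 1.3 kcal/mol: within the allowance. This step belongs to the 193 steps counted.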